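`C[Si](C)(C)/[CH:4]=[CH:1]/[CH2:3][O:8][C:2](C(F)(F)F)=[NH:6]`

N6-C4 has to be made and O8-C3 has to be broken in the step `C[Si](C)(C)/[CH:4]=[CH:1]/[CH2:3][O:8][C:2](C(F)(F)F)=[NH:6]>>C[Si](C)(C)[C@@H:4]([CH:1]=[CH2:3])[NH:6][C:2](C(F)(F)F)=[O:8]`. The step drawn here, read from left to right, is a [3,3]-sigmatropic rearrangement of an allylic imidate to an amide (the Overman type). On the left, C4 carries the trimethylsilyl group and stands in a double bond to C1. C1 is joined to the methylene carbon C3, C3 to O8, and O8 to C2, which carries the trifluoromethyl group and a double bond to N6. On the right, N6 stands between C4 and C2, O8 is the carbonyl oxygen on C2, and C1 and C3 form a terminal vinyl group on C4, which is drawn as a stereocentre. The bonds to the trimethylsilyl group and to the trifluoromethyl group stay as drawn on both sides.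

The drawn structures also require changes in the bonds between these two. C3-C1 rises to a double bond and C1-C4 drops to a single bond. In the same step, C2-O8 rises to a double bond and N6-C2 drops to a single bond. Going round the atoms N6, C2, O8, C3, C1, C4 and back to N6, each of these bonds is one side of a single ring of six atoms, and in the calculation this ring at the transition state is a chair.

By bond order is meant the Wiberg bond order in the IAO basis, by charge the IAO charge. Three questions are open. How high is the barrier of this step? Where along the path does the transition state lie? And do the two bonds, the one being made and the one being broken, change together or one after the other?

The level is B3LYP-D3(BJ)/def2-SVP in the gas phase and the energies are given in electronic energy, unless something else is named; a barrier is counted from the minimum at the reactant end of the path. Two things are to be watched in the molecule along the path: the gap between N6 and C4, and the length of O8-C3, each with its bond order. 3% into the stretch of the path in which the bonds change, the electronic energy at B3LYP-D3(BJ)/def2-SVP in the gas phase stands at 17.0 kcal/mol above the minimum at the reactant end of the path; N6-C4 is 2.57 Å long (bond order 0.04), O8-C3 is 1.52 Å long (0.82).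

How high is the summit of the path? For the climb to the transition state the calculation finds a 29.6 kcal/mol barrier in electronic energy above the minimum at the reactant end of the path at B3LYP-D3(BJ)/def2-SVP in the gas phase. Right beside it stands a 35.5 kcal/mol barrier in electronic energy above the minimum at the reactant end of the path at ωB97M-V/def2-TZVP//B3LYP-D3(BJ)/def2-SVP in the gas phase.

Where does this summit lie on the stretch? The transition state comes at 43% of the stretch of the path in which the bonds change. Judged by how far the bond changes have come, the transition state is central. Which of the two bonds has come further at that place? At the transition state, O8-C3 is further along than N6-C4.

The whole stretch is the next thing to look at, for the question of sequence. Along the path the bonds change in one stage. Each of the two bonds has its own midpoint on the stretch. O8-C3 is half changed at 34% of the stretch of the path in which the bonds change, and N6-C4 is half changed at 59% of that stretch. Along the path N6-C4 lags behind O8-C3.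

Beyond the transition state, the same gap and the same length are the things to read once more, this time close to the end of the stretch. 96% into the stretch of the path in which the bonds change, the electronic energy at B3LYP-D3(BJ)/def2-SVP in the gas phase stands at 8.5 kcal/mol above the minimum at the reactant end of the path; N6-C4 is 1.59 Å long (bond order 0.87), O8-C3 is 2.52 Å long (0.03). At 96% of that stretch the path is not yet at its end: the energy there lies 26.8 kcal/mol above the minimum at the product end of the path. The calculation gives a reaction energy in electronic energy between the minima at the two ends of the path at B3LYP-D3(BJ)/def2-SVP in the gas phase that comes to -18.3 kcal/mol.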